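`C/[N+:3]([CH2-:5])=[CH:9]/[C:4](C)=O.FC(F)(F)[CH:1]=[CH2:2]>>C[N:3]1[CH2:5][CH2:2][C@@H:1](C(F)(F)F)[C@H:9]1[C:4](C)=O`

`C=C/[CH:9]=[N+:3](/C)[CH2-:5].FC(F)(F)[CH:1]=[CH2:2]>>C=C[C@@H:9]1[N:3](C)[CH2:5][CH2:2][C@@H:1]1C(F)(F)F`

Taken from left to right as drawn, the one reaction is a 1,3-dipolar cycloaddition of an azomethine ylide to an alkene and so is the other.

One swap separates the two structures: the acetyl member has an acetyl group on C9, attached through C4, and the vinyl member has a vinyl group on that carbon. The left-hand side of each reaction is two separate molecules. One is the ylide, an open chain running C5, N3, C9, with a positive charge drawn on N3, a negative charge drawn on C5 and a double bond from the nitrogen to C9. The other is the alkene C1-C2, with its trifluoromethyl group on C1. The right-hand side is one molecule, a five-membered ring running N3, C5, C2, C1, C9. For both members, the bonds found on the right-hand side alone are C9-C1 and C5-C2: two bonds form. C1-C2 drops to a single bond, the double bond from the nitrogen to C9 is drawn single, and the two formal charges are gone. The changed group sits directly on C9, an atom whose bonds change. On the left-hand side, C9 is the doubly bonded end of the ylide; on the right-hand side, it is the ring carbon joined to N3 and C1.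

Neither the kind of energy nor the medium changes: each number is an electronic reaction energy in the gas phase; the same structures, those optimised at B3LYP-D3(BJ)/def2-SVP, are used at both levels; reaction energies are ranked with their signs, the more negative being the lower, and not ranked at 1.0 kcal/mol or less apart; right-hand side less left-hand side, taken between the separate, relaxed molecules of the two sides: that is either member's reaction energy. The reaction energies at B3LYP-D3(BJ)/def2-SVP are -54.0 kcal/mol (the acetyl member) and -63.3 kcal/mol (the vinyl member); the two differ by 9.3 kcal/mol, with the vinyl member the lower. For the reaction energy at ωB97M-V/def2-TZVP the calculation returns -57.8 kcal/mol for the acetyl member and -70.5 kcal/mol for the vinyl member: the vinyl member is lower in reaction energy by 12.7 kcal/mol. On paper, the vinyl member's reaction forwards and the acetyl member's backwards add up to an exchange, whose energy is the vinyl member's reaction energy less the acetyl member's. From B3LYP-D3(BJ)/def2-SVP to ωB97M-V/def2-TZVP, -3.8 kcal/mol is the shift of the acetyl member's reaction energy and -7.2 kcal/mol that of the vinyl member's; the difference between the two changes by 3.4 kcal/mol, from -9.3 kcal/mol to -12.7 kcal/mol. For this class the count runs over 381 pairs, which draw on 354 reactions: signs aside, the median is 6.8 kcal/mol for a reaction energy's shift and 0.6 kcal/mol for a difference's change, and 1.3 kcal/mol bounds the change in eight pairs out of ten; ranking is possible at B3LYP-D3(BJ)/def2-SVP for 298 pairs: at ωB97M-V/def2-TZVP the ranking comes out the same in 265, opposite in 1, too close to call in 32; this pair is part of that count. For a pair of the class that was not counted, the difference at B3LYP-D3(BJ)/def2-SVP serves as the estimate at ωB97M-V/def2-TZVP, to within 1.3 kcal/mol eight times out of ten; in 265 of the 298 ranked pairs the lower member stays the same; single reaction energies are shifted at least twice as much, 6.8 kcal/mol against 0.6 kcal/mol in the median; the 1.3 kcal/mol reflects how the differences scatter, not how accurate either level is. In this pair the difference changes by 3.4 kcal/mol, outside the rule's 1.3 kcal/mol; and the vinyl member keeps the lower reaction energy from B3LYP-D3(BJ)/def2-SVP to ωB97M-V/def2-TZVP.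

How often such an estimate holds was counted on some computed cases of the class; for further cases it may hold less often.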